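Start with what the drawing shows: `O=[N+]([O-])/[CH:6]=[CH:2]/[CH:8]=[CH2:1].Fc1cccc(C[CH:7]=[O:4])c1>>O=[N+]([O-])[C@H:6]1[CH:2]=[CH:8][CH2:1][O:4][C@@H:7]1Cc1cccc(F)c1`. A nitro group sits on C6, at one end of the four-carbon chain, and C1 at the other end is a bare methylene end. C7 carries the oxygen O4 and a methylene arm leading to a fluorinated benzene ring. Which bonds must change? C6-C7 and C1-O4 form. C7-O4 drops to a single bond, C6-C2 and C8-C1 drop to single bonds, and C2-C8 rises to a double bond. The drawn product ring holds six atoms.

The step drawn here, read from left to right, is a hetero-Diels-Alder reaction of a diene with a heterodienophile.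

What can be asked of the structures alone? The forecaster reasoned that neither partner was a good donor. It expected a sluggish approach, with frontier orbitals far apart in energy and no acid to activate the carbonyl. The forecaster reasoned that swapping a carbon-carbon pi bond and a carbon-oxygen pi bond for two new single bonds would release energy. The forecaster judged that the strong carbonyl pi bond and the sacrificed nitro conjugation would hold that release back.

A barrier means nothing until its terms are fixed. The setting, unless another is named: electronic energy, ωB97M-V/def2-TZVP//B3LYP-D3(BJ)/def2-SVP, the gas phase, with a barrier measured from the separated molecules.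

How high is the pass, then? The calculation places the saddle point at a 20.9 kcal/mol barrier above the separated molecules, in electronic energy at ωB97M-V/def2-TZVP//B3LYP-D3(BJ)/def2-SVP in the gas phase. The blind forecast of 31.0 kcal/mol for the barrier in electronic energy above the separated molecules at ωB97M-V/def2-TZVP//B3LYP-D3(BJ)/def2-SVP in the gas phase proved 10.1 kcal/mol too high.

Does that number survive once vibrations enter the count? The next rung is a 23.3 kcal/mol barrier above the separated molecules, in electronic energy with zero-point energy at ωB97M-V/def2-TZVP//B3LYP-D3(BJ)/def2-SVP in the gas phase. After it comes a 22.1 kcal/mol barrier above the separated molecules, in enthalpy at ωB97M-V/def2-TZVP//B3LYP-D3(BJ)/def2-SVP in the gas phase. Free energy then demands a standard state, and the two choices give a 38.5 kcal/mol barrier above the separated molecules, in free energy (harmonic, 1 atm) at ωB97M-V/def2-TZVP//B3LYP-D3(BJ)/def2-SVP in the gas phase and a 36.6 kcal/mol barrier above the separated molecules, in free energy (harmonic, 1 M) at ωB97M-V/def2-TZVP//B3LYP-D3(BJ)/def2-SVP in the gas phase.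

What about the softest vibrations? The treatment of low modes after Grimme gives each vibration an entropy between that of a harmonic oscillator and that of a free rotor, closer to the rotor the softer the vibration, while zero-point energy and enthalpy stay harmonic. With it the calculation has a 38.7 kcal/mol barrier above the separated molecules, in free energy (low modes after Grimme, 1 atm) at ωB97M-V/def2-TZVP//B3LYP-D3(BJ)/def2-SVP in the gas phase, and beside that stands a 36.8 kcal/mol barrier above the separated molecules, in free energy (low modes after Grimme, 1 M) at ωB97M-V/def2-TZVP//B3LYP-D3(BJ)/def2-SVP in the gas phase.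

How much hangs on the method? One set of structures, the saddle point and the minima on both sides as optimised at B3LYP-D3(BJ)/def2-SVP, gives a barrier in electronic energy above the separated molecules in the gas phase of 13.7 kcal/mol at B3LYP-D3(BJ)/def2-SVP, 25.2 kcal/mol at B3LYP/6-31G(d), 16.9 kcal/mol at PBE0-D3(BJ)/def2-TZVP, 20.9 kcal/mol at ωB97X-D/6-311+G(d,p) and 20.9 kcal/mol at ωB97M-V/def2-TZVP.

Each of these can be set against the geometry's own level. In electronic energy in the gas phase, the change from B3LYP-D3(BJ)/def2-SVP to B3LYP/6-31G(d)//B3LYP-D3(BJ)/def2-SVP raises the barrier, counted from the separated molecules, by 11.5 kcal/mol. Next, in electronic energy in the gas phase, the change from B3LYP-D3(BJ)/def2-SVP to PBE0-D3(BJ)/def2-TZVP//B3LYP-D3(BJ)/def2-SVP raises the barrier, counted from the separated molecules, by 3.2 kcal/mol. Finally, in electronic energy in the gas phase, the change from B3LYP-D3(BJ)/def2-SVP to ωB97X-D/6-311+G(d,p)//B3LYP-D3(BJ)/def2-SVP raises the barrier, counted from the separated molecules, by 7.2 kcal/mol.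

Where does the step lead? The path has a reaction energy of -20.5 kcal/mol between the minima at the two ends of the path, in electronic energy at ωB97M-V/def2-TZVP//B3LYP-D3(BJ)/def2-SVP in the gas phase. The same minima give a reaction energy of -16.5 kcal/mol between the minima at the two ends of the path, in electronic energy at B3LYP-D3(BJ)/def2-SVP in the gas phase. The separate molecules show a reaction energy of -29.1 kcal/mol between the separate, relaxed molecules of the two sides, in electronic energy at ωB97M-V/def2-TZVP//B3LYP-D3(BJ)/def2-SVP in the gas phase. The blind forecast of -14.0 kcal/mol for the reaction energy in electronic energy between the separate, relaxed molecules of the two sides at ωB97M-V/def2-TZVP//B3LYP-D3(BJ)/def2-SVP in the gas phase proved 15.1 kcal/mol too high.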